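The ring in which the bonds change has six atoms at the saddle point of the step `CC(=O)N[c:3]1o[cH:1][cH:9][cH:2]1.FC[CH:6]=[O:8]>>CC(=O)N[C@:3]12O[C@H:1]([CH:9]=[CH:2]1)[O:8][C@@H:6]2CF`.

The step drawn here, read from left to right, is a hetero-Diels-Alder reaction of a diene with a heterodienophile.

The six atoms are C3, C2, C9 and C1 of the first molecule and C6 and O8 of the second, and the shape of the transition state is endo. The diene `CC(=O)N[c:3]1[cH:2][cH:9][cH:1]o1` is a five-membered ring with one ring oxygen. C3 and C1 flank that oxygen, and C3 carries the nitrogen of an acetamide group. The heterodienophile `[O:8]=[CH:6]CF` is an aldehyde: C6 is double-bonded to O8 and also carries a fluoromethyl group. Two bonds form. C3-C6 joins the carbon bearing the nitrogen to the aldehyde carbon, and C1-O8 joins the other flanking carbon to the aldehyde oxygen. In the drawn product, C3-C2 drops to a single bond, C9-C1 drops to a single bond and C6-O8 drops to a single bond, while C2-C9 rises to a double bond. The product `CC(=O)N[C@:3]12[CH:2]=[CH:9][C@H:1]([O:8][C@@H:6]1CF)O2` holds the old ring oxygen as a bridge between C3 and C1.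

The saddle point and the minima on both sides were optimised at B3LYP-D3(BJ)/def2-SVP, and every other level in this account is a single point on those geometries. How high is the barrier at each level? Which sign does the reaction energy take at each level? How far does each barrier stand from the value at the level of the geometry?

The setting, unless another is named: electronic energy, B3LYP-D3(BJ)/def2-SVP, the gas phase, with a barrier measured from the separated molecules. The calculation assigns the step a barrier of 18.0 kcal/mol at B3LYP-D3(BJ)/def2-SVP in the gas phase, in electronic energy, above the separated molecules. On the same structures, the first single point returns a barrier of 22.1 kcal/mol at B3LYP-D3(BJ)/def2-TZVP//B3LYP-D3(BJ)/def2-SVP in the gas phase, in electronic energy, above the separated molecules. The second single point yields a barrier of 17.8 kcal/mol at M06-2X/6-31G(d)//B3LYP-D3(BJ)/def2-SVP in the gas phase, in electronic energy, above the separated molecules. The third single point yields a barrier of 21.8 kcal/mol at M06-2X/def2-TZVP//B3LYP-D3(BJ)/def2-SVP in the gas phase, in electronic energy, above the separated molecules.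

Now the reaction energies. The level of the geometry gives a 2.5 kcal/mol reaction energy at B3LYP-D3(BJ)/def2-SVP in the gas phase, in electronic energy, between the separate, relaxed molecules of the two sides. The first single point returns a 7.5 kcal/mol reaction energy at B3LYP-D3(BJ)/def2-TZVP//B3LYP-D3(BJ)/def2-SVP in the gas phase, in electronic energy, between the separate, relaxed molecules of the two sides. The second single point yields a -4.6 kcal/mol reaction energy at M06-2X/6-31G(d)//B3LYP-D3(BJ)/def2-SVP in the gas phase, in electronic energy, between the separate, relaxed molecules of the two sides. The third single point yields a 0.4 kcal/mol reaction energy at M06-2X/def2-TZVP//B3LYP-D3(BJ)/def2-SVP in the gas phase, in electronic energy, between the separate, relaxed molecules of the two sides.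

Now the barriers again, each set against the level of the geometry. For the first single point, going from B3LYP-D3(BJ)/def2-SVP to B3LYP-D3(BJ)/def2-TZVP//B3LYP-D3(BJ)/def2-SVP, in electronic energy in the gas phase, raises the barrier, counted from the separated molecules, by 4.1 kcal/mol. For the second, going from B3LYP-D3(BJ)/def2-SVP to M06-2X/6-31G(d)//B3LYP-D3(BJ)/def2-SVP, in electronic energy in the gas phase, moves the barrier, counted from the separated molecules, by 0.2 kcal/mol: the two values count as about the same. For the third, going from B3LYP-D3(BJ)/def2-SVP to M06-2X/def2-TZVP//B3LYP-D3(BJ)/def2-SVP, in electronic energy in the gas phase, raises the barrier, counted from the separated molecules, by 3.8 kcal/mol.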